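Exam question: follow the step `CC[N+:5](=[CH2:7])[O-:2].C[N:3]=[CH2:9]>>CC[N:5]1[CH2:7][CH2:9][N:3](C)[O:2]1` from its drawn structures to its barrier and its end point. Which of the two new bonds has come further at the saddle point, and how high does that saddle point stand?

As drawn, from left to right, this step is a 1,3-dipolar cycloaddition of a nitrone to an imine. This way round is computed here as a rival to the other one; whether partners of these two kinds take it in an experiment is not said here.

Partner A is `[CH2:7]=[N+:5]([O-:2])CC`, which bears O2, N5 and C7, and partner B is `[CH2:9]=[N:3]C`, which bears N3 and C9. In partner A, N5 carries the ethyl group and a formal positive charge, O2 carries a formal negative charge, and C7 is a methylene end doubly bonded to N5. In partner B, C9 is a methylene end doubly bonded to N3, and N3 carries the methyl group. Two bonds have to form, C7-C9 and O2-N3, and they close a five-membered ring of N5, C7, C9, N3 and O2. C7-N5 drops to a single bond, and C9-N3 drops to a single bond.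

What does the path look like between these two ends? The calculation locates a saddle point with a single imaginary frequency of 474i cm-1, and the path has a single stage. How long are the forming bonds there? In this exo structure, where the reacting atoms form a ring of five atoms, the optimised geometry has 1.92 Å for C7-C9 and 2.21 Å for O2-N3 at the transition state. The closed ring then has C7-C9 at 1.55 Å at the product end of the path and O2-N3 at 1.49 Å.

How far has each bond come? Bond orders are Wiberg bond orders in the IAO basis and charges are IAO charges, at B3LYP-D3(BJ)/def2-SVP. The bond order of C7-C9 at the transition state, 0.54, is larger than that of O2-N3, 0.32. C7-C9 has made 56% of its change in bond order at the transition state, while O2-N3 has made 36% of its change in bond order. In answer to the opening question, at the transition state, C7-C9 is further along than O2-N3. And the two drawn double bonds? The same structure has a C7-N5 bond order of 1.26 at the transition state and a C9-N3 bond order of 1.47. Where does this point lie between the two ends? On average the two forming bonds stand at 46% of their change in bond order, and the saddle point is central.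

Which partner gives electrons? Partner A has given up 0.09 e of charge at the transition state, and partner B has taken up 0.09 e of charge at the transition state.

Now the energy. What follows is electronic energy at ωB97M-V/def2-TZVP on geometries from B3LYP-D3(BJ)/def2-SVP in the gas phase wherever nothing else is named, with each barrier counted from the complex of the two partners. How high is the step? The calculation gives a barrier of 24.9 kcal/mol in electronic energy above the complex of the two partners at ωB97M-V/def2-TZVP//B3LYP-D3(BJ)/def2-SVP in the gas phase.

What does it cost to bend each partner into shape? The electronic distortion energy of partner A at B3LYP-D3(BJ)/def2-SVP in the gas phase, 20.4 kcal/mol, is larger than that of partner B, 12.1 kcal/mol. Against this cost stands an electronic interaction energy of -17.6 kcal/mol between the two distorted partners at the transition state at B3LYP-D3(BJ)/def2-SVP in the gas phase.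

Where does the step end? The closed ring comes with a reaction energy in electronic energy between the minima at the two ends of the path at ωB97M-V/def2-TZVP//B3LYP-D3(BJ)/def2-SVP in the gas phase that comes to 1.5 kcal/mol.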